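In `FC(F)(F)[C:7]#[CH:4].CCO[BH:6]OCC>>CCO[B:6](OCC)/[CH:4]=[CH:7]/C(F)(F)F`, C4-B6 and C7-H6 form and B6-H6 breaks. The carbon-carbon link C4-C7 is drawn triple on the left and double on the right. The step drawn here, read from left to right, is a hydroboration of an alkyne by a free monomeric borane, boron and hydrogen adding to one side over four centres.

What do the structures bring to those bonds? Boron B6 carries two ethoxy groups and the hydrogen H6. C4 is the end of the alkyne and bears a hydrogen of its own; C7 bears the trifluoromethyl group. In the product B6 stands on C4, the former H6 stands on C7, and the two ethoxy groups stay on boron.

Three questions stand open. How high is the saddle point on the way there? From which point does that height start? And how does it answer to the method and to the surroundings?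

Take the height. Unless something else is named, an energy here is an electronic energy at ωB97M-V/def2-TZVP on geometries from B3LYP-D3(BJ)/def2-SVP in the gas phase and a barrier is counted from the separated molecules. The way from the alkyne and the borane to the product crosses a 35.7 kcal/mol barrier above the separated molecules, in electronic energy at ωB97M-V/def2-TZVP//B3LYP-D3(BJ)/def2-SVP in the gas phase.

From where is that height counted? The separated molecules are one start. The complex of the two partners, the minimum at the reactant end of the path, is another. Counted from there, the same saddle point carries a 39.0 kcal/mol barrier above the complex of the two partners, in electronic energy at ωB97M-V/def2-TZVP//B3LYP-D3(BJ)/def2-SVP in the gas phase. How far apart do the two zeros lie? Counted from the complex of the two partners the barrier in electronic energy at B3LYP-D3(BJ)/def2-SVP in the gas phase is 5.7 kcal/mol higher than counted from the separated molecules. The depth of the complex is no sharp number here: in a double-zeta basis close partners borrow each other's basis functions, and that lowers both the complex and the transition state by a few kcal/mol against the separated molecules.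

What does the method of the energy do, with the structures kept as they are? The barrier in electronic energy above the separated molecules in the gas phase, always with the saddle point and the minima on both sides as optimised at B3LYP-D3(BJ)/def2-SVP, comes to 32.5 kcal/mol at B3LYP-D3(BJ)/def2-SVP, 41.6 kcal/mol at B3LYP/6-31G(d), 38.8 kcal/mol at B3LYP-D3(BJ)/def2-TZVP, 36.1 kcal/mol at M06-2X/def2-TZVP and 35.7 kcal/mol at ωB97M-V/def2-TZVP. Each shift against the level of the geometries can be read on its own. First, set against B3LYP-D3(BJ)/def2-SVP, B3LYP/6-31G(d)//B3LYP-D3(BJ)/def2-SVP raises the barrier, counted from the separated molecules, by 9.1 kcal/mol; both barriers are in electronic energy in the gas phase. Next, set against B3LYP-D3(BJ)/def2-SVP, B3LYP-D3(BJ)/def2-TZVP//B3LYP-D3(BJ)/def2-SVP raises the barrier, counted from the separated molecules, by 6.3 kcal/mol; both barriers are in electronic energy in the gas phase. Then, set against B3LYP-D3(BJ)/def2-SVP, M06-2X/def2-TZVP//B3LYP-D3(BJ)/def2-SVP raises the barrier, counted from the separated molecules, by 3.6 kcal/mol; both barriers are in electronic energy in the gas phase.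

What of the surroundings? Two solvents and two continuum models make four cases. In the first, at B3LYP-D3(BJ)/def2-SVP, in electronic energy, a conductor-like polarizable continuum model of acetonitrile in place of the gas phase moves the barrier, counted from the separated molecules, by 0.2 kcal/mol: the two values count as about the same. In the second, at B3LYP-D3(BJ)/def2-SVP, in electronic energy, the SMD (solvation model based on density) continuum model of acetonitrile in place of the gas phase moves the barrier, counted from the separated molecules, by 0.7 kcal/mol: the two values count as about the same. In the third, at B3LYP-D3(BJ)/def2-SVP, in electronic energy, a conductor-like polarizable continuum model of toluene in place of the gas phase moves the barrier, counted from the separated molecules, by 0.1 kcal/mol: the two values count as about the same. In the fourth, at B3LYP-D3(BJ)/def2-SVP, in electronic energy, the SMD (solvation model based on density) continuum model of toluene in place of the gas phase moves the barrier, counted from the separated molecules, by 0.1 kcal/mol: the two values count as about the same.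

Where does the step lead once the saddle point is crossed? The path ends at a reaction energy of -53.5 kcal/mol between the minima at the two ends of the path, in electronic energy at ωB97M-V/def2-TZVP//B3LYP-D3(BJ)/def2-SVP in the gas phase. The same two minima give a reaction energy of -54.3 kcal/mol between the minima at the two ends of the path, in electronic energy at B3LYP-D3(BJ)/def2-SVP in the gas phase.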